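`C[C:3]#[CH:4].C1COC([S:2][OH:7])O1>>C[C:3](=[CH2:4])[S@:2](C1OCCO1)=[O:7]` and `C[C:3]#[CH:4].C1CCC([S:2][OH:7])C1>>C[C:3](=[CH2:4])[S@:2](C1CCCC1)=[O:7]`.

Taken from left to right as drawn, each of the two reactions is a syn addition of a sulfenic acid to an alkyne over five centres, giving the vinyl sulfoxide.

The single change is in the ring on sulfur. The 1,3-dioxolan-2-yl member has a five-membered ring with two oxygens flanking the carbon bound to S2; the cyclopentyl member has five ring carbons, with methylene groups in the places of those oxygens.

Left-hand side, for both members: two separate molecules. One is propyne, with the triple bond C4-C3, a hydrogen on C4 and the methyl group on C3. The other is the member's sulfenic acid: S2 bears the ring and O7, and O7 bears H7.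

Right-hand side: one molecule, the vinyl sulfoxide. C3 bears the methyl group and S2, and C4 is a methylene end that holds the former H7. New bonds on this side: C4-H7 and C3-S2. Gone: O7-H7. C4-C3 is drawn as a double bond here, and the link between sulfur and oxygen is drawn double as well.

Where the changed group stands: directly on S2 on both sides, an atom whose bonds change. In the 1,3-dioxolan-2-yl member, the ring oxygens are separated from S2 by the one ring carbon.

In the solvent model no structure is relaxed again: reactants and products stand as optimised in the gas phase; right-hand side less left-hand side, taken between the separate, relaxed molecules of the two sides: that is either member's reaction energy; the four reaction energies are electronic energies, computed at B3LYP-D3(BJ)/def2-SVP; two reaction energies within 1.0 kcal/mol of each other are too close to call; otherwise the more negative one is named as the lower.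

In the gas phase, -26.5 kcal/mol is computed as the reaction energy of the 1,3-dioxolan-2-yl member, -27.5 kcal/mol as that of the cyclopentyl member: a difference of 1.0 kcal/mol, too close to call.

For the reaction energy in a conductor-like polarizable continuum model of toluene the calculation returns -25.1 kcal/mol for the 1,3-dioxolan-2-yl member and -26.8 kcal/mol for the cyclopentyl member; the difference comes to 1.7 kcal/mol, and the lower value belongs to the cyclopentyl member.

On paper, the cyclopentyl member's reaction forwards and the 1,3-dioxolan-2-yl member's backwards add up to an exchange, whose energy is the cyclopentyl member's reaction energy less the 1,3-dioxolan-2-yl member's.

From the gas phase to the conductor-like model of toluene, +1.4 kcal/mol is the shift of the 1,3-dioxolan-2-yl member's reaction energy and +0.7 kcal/mol that of the cyclopentyl member's: the difference goes from -1.0 kcal/mol to -1.7 kcal/mol, a change of 0.7 kcal/mol.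

For this class the count runs over 217 pairs, which draw on 172 reactions: signs aside, the median is 0.5 kcal/mol for a reaction energy's shift and 0.3 kcal/mol for a difference's change, and 0.5 kcal/mol bounds the change in eight pairs out of ten; for the 144 pairs that can be ranked in the gas phase, the ranking in the conductor-like model of toluene is the same in 137, reversed in none and too close to call in 7; this pair is one of the pairs counted for the class.

On a further pair from this class, carry the difference in the gas phase over unchanged; eight times out of ten the difference in the conductor-like model of toluene lies within 0.5 kcal/mol of that; the lower member stays the lower in 137 of 144 pairs that can be ranked; single reaction energies are shifted more, but less than twice as much: 0.5 kcal/mol against 0.3 kcal/mol in the median; the 0.5 kcal/mol reflects how the differences scatter, not how accurate the continuum model is.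

This pair: a change of 0.7 kcal/mol in the difference, outside the 0.5 kcal/mol that covers eight pairs in ten; and a ranking is possible in the conductor-like model of toluene (the cyclopentyl member lower) but not in the gas phase.

How often such an estimate holds was counted on some computed cases of the class; for further cases it may hold less often.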